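Look at what the drawing gives you: `N#CC/[CH:2]=[S+:7]/[O-:3].COC(=O)[C:4]#[C:1]C(F)(F)F>>COC(=O)[C:4]1=[C:1](C(F)(F)F)[C@H:2](CC#N)[S:7][O:3]1`. What sits on the reacting atoms? C2 carries one hydrogen and a cyanomethyl group, and it is bonded to S7, which carries O3. Across from them, C4 bears the ester group and C1 bears the trifluoromethyl group.

Which bonds have to change? C2-C1 forms and O3-C4 forms. C2-S7 drops to a single bond, the triple bond of the alkyne becomes the double bond of the product, and a ring of five atoms closes.

As drawn, from left to right, this step is a 1,3-dipolar cycloaddition of a sulfine (a thiocarbonyl oxide) to an alkyne.

How high should the climb be? The forecaster reasoned that the ester and trifluoromethyl groups lower the empty orbital of the alkyne. It reasoned that the sulfine is a fairly high-lying donor, so the orbital gap should be small. From the structures one would expect a barrier below that of an unactivated alkyne. The forecaster expected some cost to remain because the sulfine must bend and the alkyne must distort.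

And the energy released? The forecaster reasoned that trading the triple bond and the weak carbon-sulfur pi system for two new bonds and a conjugated ring alkene should be strongly downhill. It thought that the weak sulfur-oxygen single bond and the lost stabilization of the dipole would temper that gain.

Now to the calculation. What follows is electronic energy at ωB97M-V/def2-TZVP on geometries from B3LYP-D3(BJ)/def2-SVP in the gas phase wherever nothing else is named, with each barrier counted from the separated molecules. The saddle point comes out with a barrier of 14.7 kcal/mol in electronic energy above the separated molecules at ωB97M-V/def2-TZVP//B3LYP-D3(BJ)/def2-SVP in the gas phase. The blind forecast of 14.0 kcal/mol for the barrier in electronic energy above the separated molecules at ωB97M-V/def2-TZVP//B3LYP-D3(BJ)/def2-SVP in the gas phase was 0.7 kcal/mol too low, which counts as a hit.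

But is that the only way to count? Start at the minimum on the reactant side and you get a barrier of 21.4 kcal/mol in electronic energy above the complex of the two partners at ωB97M-V/def2-TZVP//B3LYP-D3(BJ)/def2-SVP in the gas phase.

How far apart do the two zeros lie? Counted from the complex of the two partners the barrier in electronic energy at B3LYP-D3(BJ)/def2-SVP in the gas phase is 10.9 kcal/mol higher than counted from the separated molecules. Keep basis-set superposition in mind: with a double-zeta basis, partners that sit close use each other's basis functions, so the complex and the saddle point both come out a few kcal/mol too low relative to the separated molecules.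

Now keep the structures and change the method. Keeping the structures of the saddle point and of the minima on both sides as B3LYP-D3(BJ)/def2-SVP gave them, the barrier in electronic energy above the separated molecules in the gas phase is 3.8 kcal/mol at B3LYP-D3(BJ)/def2-SVP, 3.7 kcal/mol at B3LYP-D3(BJ)/6-31G(d), 9.2 kcal/mol at ωB97X-D/def2-SVP, 18.0 kcal/mol at ωB97X-D/def2-TZVP and 14.7 kcal/mol at ωB97M-V/def2-TZVP. Take those changes one at a time. Going from B3LYP-D3(BJ)/def2-SVP to B3LYP-D3(BJ)/6-31G(d)//B3LYP-D3(BJ)/def2-SVP, in electronic energy in the gas phase, moves the barrier, counted from the separated molecules, by 0.1 kcal/mol, which counts as about the same. Next, going from B3LYP-D3(BJ)/def2-SVP to ωB97X-D/def2-SVP//B3LYP-D3(BJ)/def2-SVP, in electronic energy in the gas phase, raises the barrier, counted from the separated molecules, by 5.4 kcal/mol. Finally, going from B3LYP-D3(BJ)/def2-SVP to ωB97X-D/def2-TZVP//B3LYP-D3(BJ)/def2-SVP, in electronic energy in the gas phase, raises the barrier, counted from the separated molecules, by 14.2 kcal/mol.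

Where does the step lead? The path ends with a reaction energy in electronic energy between the minima at the two ends of the path at B3LYP-D3(BJ)/def2-SVP in the gas phase that comes to -62.5 kcal/mol. The calculation also has a reaction energy in electronic energy between the minima at the two ends of the path at ωB97M-V/def2-TZVP//B3LYP-D3(BJ)/def2-SVP in the gas phase that comes to -54.3 kcal/mol. The two sides show a reaction energy in electronic energy between the separate, relaxed molecules of the two sides at ωB97M-V/def2-TZVP//B3LYP-D3(BJ)/def2-SVP in the gas phase that comes to -61.2 kcal/mol. The blind forecast of -38.0 kcal/mol for the reaction energy in electronic energy between the separate, relaxed molecules of the two sides at ωB97M-V/def2-TZVP//B3LYP-D3(BJ)/def2-SVP in the gas phase was 23.2 kcal/mol too high.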